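`CCO[C:2]1=[CH:6][C@@H:3](c2ccccc2)[S:7](=O)(=O)[CH2:8]1`

Two bonds have to break, C3-S7 and C8-S7, and S7 leaves with its two oxygens as `O=S=O`. Three carbon-carbon bonds change as well: C3-C6 rises to a double bond, C2-C8 rises to a double bond, and C6-C2 drops to a single bond.

The starting material, `CCO[C:2]1=[CH:6][C@@H:3](c2ccccc2)[S:7](=O)(=O)[CH2:8]1`, is a five-membered ring. Reading round it, S7 is bonded to C3 and C8, C3 to C6, C6 to C2 through the double bond, and C2 back to C8. C2 carries the ethoxy group, C3 carries the phenyl group and one hydrogen, and C8 is a methylene group. With S7 gone, the carbons C8, C2, C6 and C3 make up an open diene, with the ethoxy group on C2 and the phenyl group on C3.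

The fork lies in the shape of the C3-C6 double bond. Both routes make and break the same bonds, and each takes its name from its diene. The Z-alkene path runs `CCO[C:2]1=[CH:6][C@@H:3](c2ccccc2)[S:7](=O)(=O)[CH2:8]1>>CCO[C:2](/[CH:6]=[CH:3]\c1ccccc1)=[CH2:8].O=[S:7]=O`, and the E-alkene path runs `CCO[C:2]1=[CH:6][C@@H:3](c2ccccc2)[S:7](=O)(=O)[CH2:8]1>>CCO[C:2](/[CH:6]=[CH:3]/c1ccccc1)=[CH2:8].O=[S:7]=O`.

Starting from one reactant, how far have the two breaking bonds come at each transition state? Does one of C3-S7 and C8-S7 move ahead of the other? How high is each barrier, and what separates the two transition states?

The bond orders are of Wiberg's kind, in the IAO basis and the charges are IAO charges, at B3LYP-D3(BJ)/def2-SVP. Start with the Z-alkene path. In the calculation, the two breaking bonds have made 48% of their change in bond order on average at the Z-alkene transition state, and C3-S7 is further along than C8-S7 at the Z-alkene transition state. The E-alkene path comes next: the two breaking bonds have made 43% of their change in bond order on average at the E-alkene transition state, and at the E-alkene transition state, C3-S7 is further along than C8-S7. As for the place of the saddle point along each route, the transition state is central in both paths.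

Now the heights. Unless something else is named, an energy here is an electronic energy at ωB97M-V/def2-TZVP on geometries from B3LYP-D3(BJ)/def2-SVP in the gas phase, and a barrier is counted from the reactant at its lowest located minimum. Setting the two routes against each other, going from the E-alkene path to the Z-alkene path raises the barrier in electronic energy above the reactant at its lowest located minimum at ωB97M-V/def2-TZVP//B3LYP-D3(BJ)/def2-SVP in the gas phase by 5.4 kcal/mol, from 29.5 kcal/mol to 34.9 kcal/mol. The E-alkene path is favoured over the Z-alkene path, of the paths computed. Beside that gap, the barrier in electronic energy above the reactant at its lowest located minimum at B3LYP-D3(BJ)/def2-SVP in the gas phase on the Z-alkene path, 18.3 kcal/mol, is higher than that on the E-alkene path, 15.3 kcal/mol.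

What about the far side of each route, the separated diene and `O=S=O`? The reaction energy in electronic energy between the separate, relaxed molecules of the two sides at ωB97M-V/def2-TZVP//B3LYP-D3(BJ)/def2-SVP in the gas phase on the Z-alkene path, 19.0 kcal/mol, is higher than that on the E-alkene path, 14.3 kcal/mol.

Back to the two transition states, and to what can be set side by side there. The two paths are about the same in the charge on C3, the charge on C8 and the synchronicity, all at the transition state. Next comes the atom that leaves. The charge on S7 at the E-alkene transition state, 1.55 e, is more positive than that at the Z-alkene transition state, 1.51 e.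

Does the charge on S7 go along with the barrier here?

In this pair the lower barrier in electronic energy above the reactant at its lowest located minimum at ωB97M-V/def2-TZVP//B3LYP-D3(BJ)/def2-SVP in the gas phase goes with the more positive charge on S7 at the transition state.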